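I have this step, `CC(=O)O[C:5](=[CH2:6])[CH-:8][N+:9](C)=[CH2:3]>>CC(=O)O[C:5]1=[CH:8][N:9](C)[CH2:3][CH2:6]1`, and I cannot yet see what has to happen in it or where its saddle point lies along the path: can you take me through it?

Start with the bonds. One new bond has to be made, C3-C6. Three bonds that are already there change their order: C8-C5 rises to a double bond, N9-C3 drops to a single bond, and C5-C6 drops to a single bond. No pair of bonded atoms comes apart in this step.

The step drawn here, read from left to right, is a 1,5-electrocyclisation of a C-vinyl azomethine ylide.

Now take the two structures one at a time, with the labels in hand. The reactant `CC(=O)O[C:5](=[CH2:6])[CH-:8][N+:9](C)=[CH2:3]` is an open chain, and you can walk along its reacting atoms from one end to the other: C6, C5, C8, N9, C3. C6 is a methylene end, doubly bonded to C5. C5 carries the ester group, an acetate joined to the chain through its single-bonded oxygen, and the carbonyl of that group stays outside the reacting atoms. C8 carries one hydrogen and the formal negative charge. N9 carries the formal positive charge and a methyl group, and it is doubly bonded to C3, the other methylene end. The stretch from C3 through N9 to C8 is the azomethine ylide of the class name. C5 and C6 are its vinyl group, attached at C8, and this vinyl group bears the ester oxygen on C5.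

The product `CC(=O)O[C:5]1=[CH:8][N:9](C)[CH2:3][CH2:6]1` is a ring of five atoms with no formal charges left. Going round it you meet C5, C8, N9, C3 and C6, and then C5 again. The ring's double bond stands between C5 and C8, and C3 and C6 are two neighbouring methylene groups of the ring. The methyl group stays on N9, the ester group stays on C5, and the hydrogen stays on C8. So the atoms that meet are the two methylene ends of the chain, and each carries only its hydrogens. The groups stand next to them: the methyl group on N9, beside C3, and the ester group on C5, beside C6.

At B3LYP-D3(BJ)/def2-SVP in the gas phase: electronic energies, counted from the minimum at the reactant end of the path; a bond's progress is the share made of its change in Wiberg bond order between the path's two ends. 10.5 kcal/mol is the barrier, -37.3 kcal/mol the reaction energy. At the saddle point C3-C6 measures 2.42 Å (bond order 0.43). At the saddle point the forming bond has come 32% of its way; its class, 95 steps computed alike, has a median of 31%, with eight of ten from 30% to 33%: this step lies at the upper edge of that span, within a point of its end. Of these steps the half with a reaction energy of -40.9 kcal/mol or under has its saddle points at a median of 31%, the other half at 32%: within a point of each other: in this class the two halves do not part; this step is of the less downhill half. Its class beside two others computed alike, in the order of their median reaction energies; each gives that median and the median of how far the bonds have come at the saddle points: this step's own class, 95 steps: -40.9 kcal/mol, 31%; 216 steps of the kind a four-electron ring opening of a 2H-oxete: -27.6 kcal/mol, 48%; 344 steps of the kind a [1,7]-sigmatropic hydrogen shift: -0.8 kcal/mol, 50%. Eight of ten or more of the steps of this step's class keep within 2 points of its median; allow for as much on a next step of the class.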